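One bond to make and two to break stand in the reaction `O=C(C(F)(F)F)[C:8]1=[CH:6][CH2:3]O[CH2:4]1>>O=C(C(F)(F)F)[c:8]1[cH:6][cH:3]o[cH:4]1.[H][H]`: H3-H4 forms, while H3-C3 and C4-H4 break. As drawn, from left to right, this step is a loss of dihydrogen from a five-membered ring (a 1,4-elimination across the ring). The reactant `O=C([C:8]1=[CH:6][CH2:3]O[CH2:4]1)C(F)(F)F` is a dihydrofuran whose five-membered ring runs through the ring oxygen, C3, C6, C8 and C4, with its one ring double bond between C6 and C8. C3 and C4 are the two methylene carbons, each bonded to the ring oxygen. C3 is also bonded to C6 and carries H3 and one further hydrogen; C4 is also bonded to C8 and carries H4 and one further hydrogen. C6 bears a single hydrogen, and C8 bears the trifluoroacetyl group, a carbonyl carbon joined to a trifluoromethyl group. The products are dihydrogen `[H][H]` and the furan `O=C([c:8]1[cH:6][cH:3]o[cH:4]1)C(F)(F)F`, in which C3 and C4 now bear one hydrogen each. Written with localised bonds, C3-C6 rises to a double bond, C8-C4 rises to a double bond, and C6-C8 drops to a single bond. On geometries from B3LYP-D3(BJ)/def2-SVP throughout: electronic energies in the gas phase, with barriers from the reactant at its lowest located minimum. At M06-2X/def2-TZVP this step's barrier is 55.5 kcal/mol, at ωB97M-V/def2-TZVP 53.8 kcal/mol: a move by -1.7 kcal/mol. Computed alike, 266 steps of its class show a median move of -1.1 kcal/mol; eight of ten moves range from -1.7 kcal/mol to -0.9 kcal/mol: this step lies at the lower edge of that span. What carries over to a next step computed alike is the barrier at M06-2X/def2-TZVP plus the class's median, with an allowance of 0.6 kcal/mol, as an estimate of the barrier at ωB97M-V/def2-TZVP: no fewer than eight of ten counted steps lay within the allowance. Before anything is added, this step's two barriers stand 1.7 kcal/mol apart; adding the median gives 54.4 kcal/mol and leaves 0.6 kcal/mol: within the allowance. This step is itself among the 266 steps counted.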